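Start with what sits around the reacting atoms in `CC(=O)C[S:6]C.C/C=C/[CH2:3][Cl:2]>>C/C=C/[CH2:3][S@+:6](C)CC(C)=O.[Cl-:2]`. S6 carries a methyl group and a methylene arm leading to a ketone. C3 is a methylene carbon that bears Cl2 and stands next to a carbon-carbon double bond, drawn trans. What must change? The S6-C3 bond forms and the C3-Cl2 bond breaks. On the left you see two neutral molecules; on the right you see a sulfur with a positive formal charge and three carbons on it, beside a free chloride ion.

The step drawn here, read from left to right, is a bimolecular alkylation of a sulfide by an alkyl halide to a sulfonium salt.

What would you predict from the structures alone? The forecaster expected S6 to attack C3 from the side opposite Cl2. The forecaster reasoned that the double bond beside C3 should help the step. It thought the ketone would weaken S6 a little as a nucleophile. It concluded that the barrier should be typical of a sulfide attacking an activated primary halide. And the end of the step? The forecaster reasoned that making ions from neutral partners should cost energy. It expected the polar medium to give much of that cost back. It thought the ketone would tilt the balance further uphill. The forecaster concluded that the step should end somewhat uphill.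

Now you need numbers, and you need to know what each one counts. Barriers are counted from the separated molecules; unless something else is named they are given in electronic energy, in a conductor-like polarizable continuum model of acetonitrile, at ωB97M-V/def2-TZVP//B3LYP-D3(BJ)/ma-def2-SVP (with p functions on hydrogen); the geometries were optimised in that medium too.

How high is the climb, then? The saddle point stands at a barrier of 18.0 kcal/mol in electronic energy above the separated molecules at ωB97M-V/def2-TZVP//B3LYP-D3(BJ)/ma-def2-SVP (with p functions on hydrogen) in a conductor-like polarizable continuum model of acetonitrile. The blind forecast of 22.0 kcal/mol for the barrier in electronic energy above the separated molecules at ωB97M-V/def2-TZVP//B3LYP-D3(BJ)/ma-def2-SVP (with p functions on hydrogen) in a conductor-like polarizable continuum model of acetonitrile came out 4.0 kcal/mol too high.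

Keep in mind that everything in the next few sentences belongs to one and the same saddle point. Walk through the kinds of energy one at a time. Zero-point energy comes in first, with a barrier of 17.9 kcal/mol in electronic energy with zero-point energy above the separated molecules at ωB97M-V/def2-TZVP//B3LYP-D3(BJ)/ma-def2-SVP (with p functions on hydrogen) in a conductor-like polarizable continuum model of acetonitrile. Next comes enthalpy, with a barrier of 18.3 kcal/mol in enthalpy above the separated molecules at ωB97M-V/def2-TZVP//B3LYP-D3(BJ)/ma-def2-SVP (with p functions on hydrogen) in a conductor-like polarizable continuum model of acetonitrile. Free energy follows, as a barrier of 28.5 kcal/mol in free energy (harmonic, 1 atm) above the separated molecules at ωB97M-V/def2-TZVP//B3LYP-D3(BJ)/ma-def2-SVP (with p functions on hydrogen) in a conductor-like polarizable continuum model of acetonitrile. A different treatment of the low modes gives a barrier of 30.1 kcal/mol in free energy (low modes after Grimme, 1 atm) above the separated molecules at ωB97M-V/def2-TZVP//B3LYP-D3(BJ)/ma-def2-SVP (with p functions on hydrogen) in a conductor-like polarizable continuum model of acetonitrile.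

What is a standard state? It is the reference concentration at which each dissolved species is counted when you quote its free energy. Switching that reference gives a barrier of 26.6 kcal/mol in free energy (harmonic, 1 M) above the separated molecules at ωB97M-V/def2-TZVP//B3LYP-D3(BJ)/ma-def2-SVP (with p functions on hydrogen) in a conductor-like polarizable continuum model of acetonitrile. The other treatment of the low modes, on the same reference, gives a barrier of 28.3 kcal/mol in free energy (low modes after Grimme, 1 M) above the separated molecules at ωB97M-V/def2-TZVP//B3LYP-D3(BJ)/ma-def2-SVP (with p functions on hydrogen) in a conductor-like polarizable continuum model of acetonitrile.

From where do you count? All of these start from the separated molecules. The two partners can also meet in a complex, and that gives you a second zero. From there the calculation finds a barrier of 21.1 kcal/mol in electronic energy above the complex of the two partners at ωB97M-V/def2-TZVP//B3LYP-D3(BJ)/ma-def2-SVP (with p functions on hydrogen) in a conductor-like polarizable continuum model of acetonitrile. The same zero yields a barrier of 22.6 kcal/mol in free energy (harmonic, 1 M) above the complex of the two partners at ωB97M-V/def2-TZVP//B3LYP-D3(BJ)/ma-def2-SVP (with p functions on hydrogen) in a conductor-like polarizable continuum model of acetonitrile.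

Where does the step lead? The step shows a 0.6 kcal/mol reaction energy in electronic energy between the separate, relaxed molecules of the two sides at ωB97M-V/def2-TZVP//B3LYP-D3(BJ)/ma-def2-SVP (with p functions on hydrogen) in a conductor-like polarizable continuum model of acetonitrile. The blind forecast of 5.0 kcal/mol for the reaction energy in electronic energy between the separate, relaxed molecules of the two sides at ωB97M-V/def2-TZVP//B3LYP-D3(BJ)/ma-def2-SVP (with p functions on hydrogen) in a conductor-like polarizable continuum model of acetonitrile came out 4.4 kcal/mol too high. The path has a -2.4 kcal/mol reaction energy in electronic energy between the minima at the two ends of the path at ωB97M-V/def2-TZVP//B3LYP-D3(BJ)/ma-def2-SVP (with p functions on hydrogen) in a conductor-like polarizable continuum model of acetonitrile. The same path shows a -5.9 kcal/mol reaction energy in electronic energy between the minima at the two ends of the path at B3LYP-D3(BJ)/ma-def2-SVP (with p functions on hydrogen) in a conductor-like polarizable continuum model of acetonitrile.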